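Looking at `C[C:2]([CH3:4])=[CH:3][C-:5](C)[N+:1]#[C:10]C#N>>C[C:2](=[CH2:4])/[CH:3]=[C:5](C)\[N:1]=[CH:10]\C#N`, which bonds change in this step, and how is its barrier corrected?

H4-C10 has to form and H4-C4 has to break. The step drawn here, read from left to right, is a [1,6] shift of hydrogen from a methyl group, cis to the dipole on the far carbon of the vinyl group, to the nitrile carbon of a C-vinyl nitrile ylide, giving a 2-azatriene. In the reactant, C4 is a methyl carbon on C2 and carries H4. C2 bears a second methyl group and is doubly bonded to C3, a vinyl carbon with one hydrogen. C3 is joined by a single bond to C5, which carries a methyl group and the formal negative charge. C5 is bonded to N1, which carries the formal positive charge and is triply bonded to C10. C10 bears the cyano group and has no hydrogen. The open chain of C4, C2, C3, C5, N1 and C10 links the carbon that gives up H4 to the carbon that takes it. The product is a neutral molecule with no formal charges. C4-C2 rises to a double bond, and C4 is now a methylene end. C2-C3 drops to a single bond, and C3-C5 rises to a double bond. C10 now bears the former H4 and the cyano group, with a double bond to N1.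

Both barriers start from the reactant at its lowest located minimum; B3LYP-D3(BJ)/def2-SVP, gas phase, is the level of geometries, harmonic frequencies and energies alike; in this class one molecule passes through the saddle point. A barrier with zero-point energy is the electronic barrier plus the change in the energy that vibrations retain at absolute zero. This step's barrier goes from 13.2 kcal/mol in electronic energy to 10.5 kcal/mol with zero-point energy: by -2.7 kcal/mol. The corrections of 166 counted steps of the class have a median of -2.2 kcal/mol; four fifths lie from -2.5 kcal/mol to -2.0 kcal/mol; the step told here lies under that range. Expect a further step's barrier with zero-point energy to be its electronic barrier less 2.2 kcal/mol, with a margin of 0.3 kcal/mol, as in at least four of five counted steps of the class. Here: 13.2 kcal/mol less 2.2 kcal/mol leaves 11.0 kcal/mol, against 10.5 kcal/mol computed: 0.5 kcal/mol apart, outside the margin.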